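The case pairs the methoxycarbonyl member, `COC(=O)[C:1]1=[C:2](C(F)(F)F)[CH2:5][S:3](=O)(=O)[CH2:8]1>>COC(=O)[C:1]([C:2](C(F)(F)F)=[CH2:5])=[CH2:8].O=[S:3]=O`, with the cyanomethyl member, `N#CC[C:1]1=[C:2](C(F)(F)F)[CH2:5][S:3](=O)(=O)[CH2:8]1>>N#CC[C:1]([C:2](C(F)(F)F)=[CH2:5])=[CH2:8].O=[S:3]=O`. Taken from left to right as drawn, each of the two reactions is a cheletropic loss of sulfur dioxide from a 3-sulfolene to a diene.

The methoxycarbonyl member and the cyanomethyl member share one five-membered ring: S3, carrying two oxygens, stands between the methylene carbons C5 and C8; C5 is bonded to C2, C8 is bonded to C1, and C1 and C2 share the ring's double bond, with a trifluoromethyl group on C2. That single ring molecule is the whole left-hand side of each reaction. The right-hand side of each holds two molecules: sulfur dioxide, which contains S3, and an open-chain diene whose four-carbon backbone runs C5, C2, C1, C8. For both members, C5-S3 and C8-S3 break. C5-C2 rises to a double bond, C1-C8 rises to a double bond, and C2-C1 drops to a single bond. The one group that is changed is the substituent on C1: in the methoxycarbonyl member, C1 bears the carbonyl carbon of an ester group; in the cyanomethyl member, it bears a methylene carbon that carries a cyano group. On both sides of each reaction this group stands directly on C1, an atom whose bonds change, and next to C2 and C8. On the left-hand side, C8 lies between C1 and S3.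

The four reaction energies are computed at B3LYP-D3(BJ)/def2-SVP for the gas phase; one definition serves both members: right-hand side less left-hand side, taken between the separate, relaxed molecules of the two sides; a difference of 1.0 kcal/mol or less is too close to call; above that, the lower reaction energy is the more negative or less positive one; structures are not part of the comparison: reactants and products are those of B3LYP-D3(BJ)/def2-SVP, and so are the harmonic frequencies; in the free energies the temperature is 298.15 K and each molecule is an ideal gas at 1 atm; both reactions split one molecule into two; the entropy gained with the new free motion enters only the free energy, with a minus sign.

In electronic energy the methoxycarbonyl member shows a reaction energy of 6.3 kcal/mol, the cyanomethyl member one of 6.3 kcal/mol: to the tenth the two values agree, too close to call.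

The methoxycarbonyl member has a reaction energy of -10.5 kcal/mol in free energy, the cyanomethyl member one of -9.0 kcal/mol: the methoxycarbonyl member is lower in reaction energy by 1.5 kcal/mol.

The difference, the cyanomethyl member's reaction energy less the methoxycarbonyl member's, is what a formal exchange would cost or give: the cyanomethyl member's reaction forwards together with the methoxycarbonyl member's backwards.

The shifts from electronic energy to free energy are -16.8 kcal/mol (the methoxycarbonyl member) and -15.3 kcal/mol (the cyanomethyl member); that takes the difference from 0.0 kcal/mol to +1.5 kcal/mol: a change of 1.5 kcal/mol.

In this class, where 365 pairs of 285 reactions are counted, this change of the kind of energy shifts a reaction energy by 16.4 kcal/mol and the difference within a pair by 0.4 kcal/mol, median sizes; in eight pairs out of ten the difference changes by at most 0.8 kcal/mol; of 269 pairs with a lower member in electronic energy, that member is still the lower in free energy in 248, the other one in none, and the call is too close in 21; the pairs counted for the class include this pair.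

If a pair is a new one of this class, take the difference as it stands in electronic energy and use that value in free energy: eight pairs out of ten stay within 0.8 kcal/mol; in 248 of the 269 ranked pairs the lower member stays the same; single reaction energies are shifted at least twice as much, 16.4 kcal/mol against 0.4 kcal/mol in the median; agreement between the two settings is counted; the accuracy of the harmonic treatment is a separate matter.

The rule, applied to this pair, misses by 1.5 kcal/mol, outside the 0.8 kcal/mol allowed; in electronic energy no lower member can be named, while in free energy the methoxycarbonyl member lies lower.

How often such an estimate holds was counted on some computed cases of the class; for further cases it may hold less often.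

For steps of this kind the more reliable ωB97M-V/def2-TZVP puts the electronic reaction energy about 9 kcal/mol higher than B3LYP-D3(BJ)/def2-SVP does.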